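As drawn, `Br[C:7]([CH:4]=[CH2:1])=[CH2:3].FC(F)[CH:5]=[O:2]>>FC(F)[C@@H:5]1[CH2:1][CH:4]=[C:7](Br)[CH2:3][O:2]1` places a difluoromethyl group on the aldehyde carbon C5 and a bromine on the inner diene carbon C7. C7 is bonded to the methylene end C3 and to C4, and C4 is bonded to the other methylene end C1. The methoxy member replaces that bromine by a methoxy group on the same carbon, in the diene `[CH2:1]=[CH:4][C:7](=[CH2:3])OC`, and keeps the aldehyde. Two bonds form, C1-C5 and C3-O2, and a ring of six atoms closes. Neither new bond ends on C7: the varied group stands next to C3, a reacting atom, and C4 lies between C7 and C1.

From these structures the forecaster reasoned that the barrier would depend on how readily the diene gives up electrons to the aldehyde. The forecaster expected the methoxy group to raise the energy of the diene's filled orbitals and to make the diene a better electron source. The forecaster thought that bromine would withdraw electron density and make its diene a poorer source. The forecaster argued that a group on C7 would be badly placed for donation as C1-C5 forms. The methoxy member should then have the lower barrier, by a margin kept in check by that position.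

The level is ωB97M-V/def2-TZVP//B3LYP-D3(BJ)/def2-SVP in the gas phase, the energies are given in electronic energy and a barrier is counted from the separated molecules, unless something else is named. On the direction of the effect, the blind forecast that the methoxy member would have the lower barrier does not hold: the barrier in electronic energy above the separated molecules at ωB97M-V/def2-TZVP//B3LYP-D3(BJ)/def2-SVP in the gas phase for the bromo member, 21.3 kcal/mol, is lower than that for the methoxy member, 24.2 kcal/mol. The blind forecast of 2.5 kcal/mol for the gap by which the methoxy member would lie below the other, both barriers taken in electronic energy above the separated molecules at ωB97M-V/def2-TZVP//B3LYP-D3(BJ)/def2-SVP in the gas phase, came out 5.4 kcal/mol too large. In the calculation, the barrier in electronic energy above the separated molecules at ωB97M-V/def2-TZVP//B3LYP-D3(BJ)/def2-SVP in the gas phase of the methoxy member lies 2.9 kcal/mol above that of the bromo member.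

The group stands on C7, next to C3. The bond to ask about next is C3-O2. In the optimised structures, C3-O2 at the transition state of the bromo member, 2.05 Å, is shorter than that bond at the transition state of the methoxy member, 2.09 Å. The bond orders are of Wiberg's kind, in the IAO basis, at B3LYP-D3(BJ)/def2-SVP. On that scale, the share of its change in bond order that C3-O2 has made at the transition state of the bromo member, 35%, and that at the transition state of the methoxy member, 34%, are about the same.

C1-C5 comes next, at the end of the diene reached from C7 through C4. For this bond, C1-C5 has made 44% of its change in bond order at the transition state of the bromo member, while C1-C5 has made 49% of its change in bond order at the transition state of the methoxy member. Along the path as a whole, the transition state of the bromo member is early, whereas the transition state of the methoxy member is central. As for where the step ends, the reaction energy in electronic energy between the separate, relaxed molecules of the two sides at ωB97M-V/def2-TZVP//B3LYP-D3(BJ)/def2-SVP in the gas phase for the methoxy member, -33.4 kcal/mol, is higher than that for the bromo member, -34.6 kcal/mol. For the barrier once more, the barrier in electronic energy above the separated molecules at B3LYP-D3(BJ)/def2-SVP in the gas phase for the bromo member, 14.4 kcal/mol, is lower than that for the methoxy member, 17.0 kcal/mol. The distance itself remains to be placed: at the saddle point, C1-C5 at the transition state of the bromo member, 2.09 Å, is longer than that bond at the transition state of the methoxy member, 2.01 Å.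

Does the C1-C5 distance at the transition state go along with the barrier in this pair?

In this pair the lower barrier in electronic energy above the separated molecules at ωB97M-V/def2-TZVP//B3LYP-D3(BJ)/def2-SVP in the gas phase goes with the longer C1-C5 distance at the transition state.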